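Bonds to make and break: in `CS[C:3](=[S:2])[O:9][c:8]1cccc(C(C)C)c1>>CS[C:3]([S:2][c:8]1cccc(C(C)C)c1)=[O:9]`, C8-S2 forms and C8-O9 breaks. As drawn, from left to right, this step is a 1,3 shift of an aryl group from oxygen to sulfur in O-aryl thiono compounds.

Reading the two sides. On the left, C3 carries the methylsulfanyl group, a double bond to S2 and a single bond to O9, and O9 links C3 to the ring at C8. On the right, C3 still carries the methylsulfanyl group, now with a double bond to O9 and a single bond to S2, and S2 links C3 to the ring at C8. So the aryl group, with its isopropyl group meta to C8, passes between the two heteroatoms on one carbon. O9-C3 rises to a double bond, and C3-S2 drops to a single bond.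

Note to self: this one saddle point gets quoted as several numbers, each correct for its own setting. How high does it stand above the reactant? How far does that number move when the geometries stay and the level is swapped? Does a continuum around the molecule shift it? And where does the step land?

For the numbers, here the level is ωB97M-V/def2-TZVP//B3LYP-D3(BJ)/def2-SVP in the gas phase, energies are told in electronic energy and a barrier is measured from the reactant at its lowest located minimum, save where something else is named. For this saddle point the calculation gives a 41.9 kcal/mol barrier in electronic energy above the reactant at its lowest located minimum at ωB97M-V/def2-TZVP//B3LYP-D3(BJ)/def2-SVP in the gas phase.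

Now the same geometries under other levels. With the saddle point and the minima on both sides kept as optimised at B3LYP-D3(BJ)/def2-SVP, the barrier in electronic energy above the reactant at its lowest located minimum in the gas phase comes to 40.5 kcal/mol at B3LYP-D3(BJ)/def2-SVP, 39.6 kcal/mol at B3LYP-D3(BJ)/6-31G(d), 43.9 kcal/mol at M06-2X/6-311+G(d,p), 41.6 kcal/mol at PBE0-D3(BJ)/def2-SVP and 41.9 kcal/mol at ωB97M-V/def2-TZVP.

Each of these can be read against the level that made the geometries. For the basis set alone, going from B3LYP-D3(BJ)/def2-SVP to B3LYP-D3(BJ)/6-31G(d)//B3LYP-D3(BJ)/def2-SVP, in electronic energy in the gas phase, moves the barrier, counted from the reactant at its lowest located minimum, by 0.9 kcal/mol: the two values count as about the same. With functional and basis both swapped, going from B3LYP-D3(BJ)/def2-SVP to M06-2X/6-311+G(d,p)//B3LYP-D3(BJ)/def2-SVP, in electronic energy in the gas phase, raises the barrier, counted from the reactant at its lowest located minimum, by 3.4 kcal/mol. With the functional swapped and the basis kept, going from B3LYP-D3(BJ)/def2-SVP to PBE0-D3(BJ)/def2-SVP//B3LYP-D3(BJ)/def2-SVP, in electronic energy in the gas phase, raises the barrier, counted from the reactant at its lowest located minimum, by 1.1 kcal/mol.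

Next, the continuum solvents, two models for each of two solvents. With acetonitrile, going from the gas phase to a conductor-like polarizable continuum model of acetonitrile at B3LYP-D3(BJ)/def2-SVP, in electronic energy, moves the barrier, counted from the reactant at its lowest located minimum, by 1.0 kcal/mol: the two values count as about the same. With the second model of that solvent, going from the gas phase to the SMD (solvation model based on density) continuum model of acetonitrile at B3LYP-D3(BJ)/def2-SVP, in electronic energy, moves the barrier, counted from the reactant at its lowest located minimum, by 1.0 kcal/mol: the two values count as about the same. With toluene, going from the gas phase to a conductor-like polarizable continuum model of toluene at B3LYP-D3(BJ)/def2-SVP, in electronic energy, moves the barrier, counted from the reactant at its lowest located minimum, by 0.5 kcal/mol: the two values count as about the same. With its second model, going from the gas phase to the SMD (solvation model based on density) continuum model of toluene at B3LYP-D3(BJ)/def2-SVP, in electronic energy, moves the barrier, counted from the reactant at its lowest located minimum, by 0.5 kcal/mol: the two values count as about the same.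

Where the step leads, then. The path closes with a -13.2 kcal/mol reaction energy in electronic energy between the minima at the two ends of the path at B3LYP-D3(BJ)/def2-SVP in the gas phase. The step ends with a -14.7 kcal/mol reaction energy in electronic energy between the minima at the two ends of the path at ωB97M-V/def2-TZVP//B3LYP-D3(BJ)/def2-SVP in the gas phase.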